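What the forecaster could see was the drawn structures and the bonds that change; what it could not see was any number of the calculation. The reaction as drawn is `c1cc(CO[C@H]2[C@H]([N:6](C(C)C)COC2)c2ccccc2)ccc1.c1c(ccc(c1)[CH2:2][Br:1])F>>CC(C)[N@+:6]1([CH2:2]c2ccc(F)cc2)COC[C@@H](OCc2ccccc2)[C@H]1c1ccccc1.[Br-:1]`.

The change drawn is a substitution of halide by a tertiary amine.

In the substrate N6 carries an isopropyl group and is bonded in its ring to a carbon bearing a phenyl group. Its other ring neighbour is a methylene linked to the ring oxygen. C2 is the benzylic carbon of the fluorobenzyl bromide, and it is bonded to Br1. N6-C2 forms and C2-Br1 breaks, which leaves N6 with four bonds to carbon and a formal positive charge, beside a bromide anion.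

The forecaster reasoned that two neutral partners must separate charge here with only their mutual attraction as compensation. It thought that the benzylic ring would stabilise a cation-like transition state, and it expected a long C2-Br1 distance together with a rather long forming bond. The forecaster judged N6 a poor nucleophile, with its lone pair flanked by the isopropyl group and the phenyl-bearing carbon. It thought that the nearby ring oxygen would lower the basicity of N6 as well. The forming bond should stay long, since the forecaster assumed that N6 could not approach C2 closely before the bromide had largely departed. The forecaster also thought that contacts between the aromatic rings would be given up at the transition state, and it expected this to raise the barrier. Bromide as the leaving group and the benzylic position should work against this. The forecaster concluded with figures for the barrier and for both bond lengths.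

Structures and energies were taken from a neural network potential named OrbMol v2. For what follows, the zero is the complex of the two partners, in gas-phase electronic energy, where nothing else is named.

The height of the step comes next. For this step the calculation returns a barrier of 31.5 kcal/mol. The blind forecast of 25.0 kcal/mol for the barrier lies 6.5 kcal/mol under the calculated value. The path was followed from a single starting conformer.

Now the two changing bonds. GFN2-xTB supplied the Wiberg bond orders and the charges. The computed saddle point shows a C2-Br1 bond order of 0.43 at the saddle and an N6-C2 bond order of 0.33.

C2-Br1 is the bond that breaks. The computed lengths are C2-Br1 at 1.96 Å at the reactant end and C2-Br1 at 2.66 Å at the saddle. The guess of 2.60 Å for C2-Br1 is 0.06 Å shorter than the calculated value.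

N6-C2 is the bond that forms. Here the optimised structures have an N6-C2 length of 1.54 Å at the end of the path and N6-C2 at 2.02 Å in the transition structure. The guess of 2.10 Å for N6-C2 is 0.08 Å longer than the calculated value. The potential approximates ωB97M-V/def2-TZVPD.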